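What does trading the 4-acetylphenyl group for a trimethylsilyl group do to this ring opening?

Begin with what stays the same. Each reactant is a four-membered ring made of three carbons and one oxygen, with one carbon-carbon double bond in the ring and a trifluoromethyl group on it. Here is the 4-acetylphenyl member, drawn with its product: `CC(=O)c1ccc([C@H:9]2[CH:1]=[C:6](C(F)(F)F)[O:2]2)cc1>>CC(=O)c1ccc(/[CH:9]=[CH:1]/[C:6](C(F)(F)F)=[O:2])cc1`. The trimethylsilyl member is `C[Si](C)(C)[C@H:9]1[CH:1]=[C:6](C(F)(F)F)[O:2]1>>C[Si](C)(C)/[CH:9]=[CH:1]/[C:6](C(F)(F)F)=[O:2]`.

Read the drawing from left to right, and the same changes appear in both. O2-C9 breaks. With that bond gone, the ring has become an open chain running C9, C1, C6, O2. C1-C9 rises to a double bond, O2-C6 rises to a double bond, and C6-C1 drops to a single bond. The trifluoromethyl group stays on C6 throughout.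

Now the one change. It sits on C9, an end of the bond that breaks, so the varied group is attached directly to a reacting atom. In one member, C9 carries a benzene ring with an acetyl group at the opposite position. In the other, C9 carries a silicon atom with three methyl groups.

That leaves three questions. How high is the barrier for each member? At the transition state, what has happened at O2-C9 and at the atom that carries the group? And where does each step end?

Take the barrier now. What follows is electronic energy at ωB97M-V/def2-TZVP on geometries from B3LYP-D3(BJ)/def2-SVP in the gas phase wherever nothing else is named, with each barrier counted from the reactant at its lowest located minimum. In the calculation, going from the trimethylsilyl member to the 4-acetylphenyl member lowers the barrier in electronic energy above the reactant at its lowest located minimum at ωB97M-V/def2-TZVP//B3LYP-D3(BJ)/def2-SVP in the gas phase by 7.8 kcal/mol, from 28.3 kcal/mol to 20.5 kcal/mol.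

Next, look inside the two transition states. A word on terms comes in here: the bond orders are of Wiberg's kind, in the IAO basis and the charges are IAO charges, at B3LYP-D3(BJ)/def2-SVP. As to where the saddle point lies between the two ends of the path, the transition state is central in both members.

The breaking bond is the natural place to begin, along with the oxygen at one end of it. For O2-C9 and O2, the two members are about the same in the share of its change in bond order that O2-C9 has made and the charge on O2, all at the transition state.

What about the other end of that bond, the carbon that bears the varied group? The computed charges answer this: the charge on C9 at the transition state of the 4-acetylphenyl member, 0.09 e, is more positive than that at the transition state of the trimethylsilyl member, -0.16 e.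

Then the end of the path. Both steps finish at an open chain with a carbonyl group at C6, and here the reaction energy in electronic energy between the separate, relaxed molecules of the two sides at ωB97M-V/def2-TZVP//B3LYP-D3(BJ)/def2-SVP in the gas phase for the trimethylsilyl member, -25.1 kcal/mol, is higher than that for the 4-acetylphenyl member, -27.1 kcal/mol.

To see how far the effect on the barrier hangs on the method, set beside it the calculation behind the geometries, where the barrier in electronic energy above the reactant at its lowest located minimum at B3LYP-D3(BJ)/def2-SVP in the gas phase for the 4-acetylphenyl member, 16.3 kcal/mol, is lower than that for the trimethylsilyl member, 25.5 kcal/mol.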